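`FC(F)(F)[C:7]1=[CH:1][CH:3]=[CH:4][C@H:5]1[SiH3:2]>>FC(F)(F)[C:7]1([SiH3:2])[CH:1]=[CH:3][CH:4]=[CH:5]1`

`CO[C:7]1=[CH:1][CH:3]=[CH:4][C@@H:5]1[SiH3:2]>>CO[C:7]1([SiH3:2])[CH:1]=[CH:3][CH:4]=[CH:5]1`

The pair shown is made of two reactions of a single class: from left to right as drawn, a [1,5]-sigmatropic shift of a silyl group around a cyclopentadiene ring each time.

Same in both: a five-membered carbon ring, C7, C1, C3, C4 and C5, with one silyl group on it, and the labels fall on the same atoms in each. The trifluoromethyl member and the methoxy member can be read as one drawing here, apart from the group on C7.

Left-hand side of each: C5 is the ring carbon holding Si2 and a hydrogen, and C7 is a ring carbon of a double bond, holding the varied group. Right-hand side of each: C7 holds Si2 as well as the varied group, and C5 is a ring carbon of a double bond, with its hydrogen.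

New on the right-hand side: the bond Si2-C7. C5-C4 rises to a double bond, and so does C1-C3. Gone from the left-hand side: the bond Si2-C5. C7-C1 drops to a single bond, and so does C3-C4.

The changed group is trifluoromethyl, bonded through its carbon, in the one member and methoxy, bonded through its oxygen, in the other. On the left-hand side it stands directly on C7, an atom whose bonds change, and next to C5. On the right-hand side it stands on C7 beside Si2.

What is compared throughout is the electronic reaction energy at B3LYP-D3(BJ)/def2-SVP; both reaction energies are defined alike: the difference between the reactant and the product, each at its lowest located minimum, with the left-hand side subtracted; which member has the lower, that is the more negative, reaction energy is said only for differences above 1.0 kcal/mol; structures are not part of the comparison: reactants and products are the gas-phase ones in both media.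

For the reaction energy in the gas phase the calculation returns 2.5 kcal/mol for the trifluoromethyl member and 14.8 kcal/mol for the methoxy member, so that the trifluoromethyl member lies 12.3 kcal/mol lower.

In a conductor-like polarizable continuum model of acetonitrile, 2.8 kcal/mol is computed as the reaction energy of the trifluoromethyl member, 14.8 kcal/mol as that of the methoxy member; the difference comes to 12.0 kcal/mol, and the lower value belongs to the trifluoromethyl member.

The difference, the methoxy member's reaction energy less the trifluoromethyl member's, is what a formal exchange would cost or give: the methoxy member's reaction forwards together with the trifluoromethyl member's backwards.

Putting the conductor-like model of acetonitrile in place of the gas phase shifts the trifluoromethyl member's reaction energy by +0.3 kcal/mol and the methoxy member's by 0.0 kcal/mol; that takes the difference from +12.3 kcal/mol to +12.0 kcal/mol: a change of 0.3 kcal/mol.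

The count for this class covers 127 pairs built from 106 reactions: 0.4 kcal/mol is the median size of a difference's change, 0.2 kcal/mol that of a reaction energy's shift; in eight pairs out of ten the change is 0.6 kcal/mol or less; a lower member can be named in the gas phase in 108 pairs: in the conductor-like model of acetonitrile the same member is lower in 104, the other in none, and the call is too close in 4; that count includes this pair.

If a further pair from the class is to be judged, no correction is applied: the difference in the gas phase is taken over in the conductor-like model of acetonitrile, and eight times out of ten that misses by 0.6 kcal/mol or less; the lower member stays the lower in 104 of 108 pairs that can be ranked; single reaction energies are shifted no more than differences in this class: 0.2 kcal/mol against 0.4 kcal/mol in the median; the 0.6 kcal/mol reflects how the differences scatter, not how accurate the continuum model is.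

This pair: a change of 0.3 kcal/mol in the difference, within the 0.6 kcal/mol that covers eight pairs in ten; the trifluoromethyl member stays the lower member, in the gas phase and in the conductor-like model of acetonitrile.

How often such an estimate holds was counted on some computed cases of the class; for further cases it may hold less often.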